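`CC(C)[C:4](C)([CH3:1])[O:9][CH:6]=[O:3]>>CC(C)[C:4](C)=[CH2:1].[O:9]=[CH:6][OH:3]`

`C[C:4](c1ccc(F)cc1)([CH3:1])[O:9][CH:6]=[O:3]>>C[C:4](c1ccc(F)cc1)=[CH2:1].[O:9]=[CH:6][OH:3]`

As drawn, from left to right, either reaction is an ester pyrolysis (syn elimination of an acid from a carboxylic or carbonic ester).

The reacting core is the same in both reactions: a formate ester of a tertiary alcohol, in which O9 links C4 to the formyl carbon C6, and C6 carries one hydrogen and a double bond to O3. C4 also bears the methyl carbon C1, which holds H1, and a second, unlabelled methyl group. In the same step, in both reactions, H1 passes from C1 to O3: the H1-C1 bond breaks, the H1-O3 bond forms, and the C4-O9 bond breaks. C1-C4 rises to a double bond, O9-C6 rises to a double bond, and C6-O3 drops to a single bond. The reacting atoms form a ring of six atoms at the transition state. The one change lies on C4. The isopropyl member has an isopropyl group there, attached through its central carbon; the 4-fluorophenyl member has a 4-fluorophenyl group, attached through a ring carbon, with fluorine at the opposite ring position. In each member this group stands directly on a reacting atom. The products are formic acid and an alkene with a methylene end at C1, while its C4 end keeps the methyl group and the varied group.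

The barriers are given at B3LYP-D3(BJ)/def2-SVP, in the gas phase, all of them; both kinds of energy are computed on one set of geometries, optimised at B3LYP-D3(BJ)/def2-SVP, with the harmonic frequencies from there; for either member a barrier is the height above the reactant at its lowest located minimum; at 1.0 kcal/mol or less a gap counts as too close to call; a free energy here means 298.15 K and an ideal gas at 1 atm for every molecule. The isopropyl member's barrier stands at 38.7 kcal/mol and the 4-fluorophenyl member's at 37.4 kcal/mol in electronic energy; the gap is 1.3 kcal/mol, and the lower barrier is the 4-fluorophenyl member's. The isopropyl member comes to a barrier of 33.6 kcal/mol in free energy, the 4-fluorophenyl member to one of 32.6 kcal/mol; with 1.0 kcal/mol between the two, the barriers are too close to call. The barriers move by -5.1 kcal/mol for the isopropyl member and by -4.8 kcal/mol for the 4-fluorophenyl member between electronic energy and free energy; the gap, the 4-fluorophenyl member's barrier less the isopropyl member's, goes from -1.3 kcal/mol to -1.0 kcal/mol: a move of 0.3 kcal/mol. Taking the counted pairs of the class together, 195 pairs of 216 reactions, barriers move by 4.7 kcal/mol in the median, gaps by 0.5 kcal/mol, each taken without its sign; in eight of ten pairs the gap moves by 1.1 kcal/mol at most; 136 of the pairs have a gap that is called in electronic energy: in free energy the order is kept in 125 of these, turned round in none and too close to call in 11; this pair is among those counted. As for a further pair of this class, the gap in electronic energy stands for the gap in free energy, give or take 1.1 kcal/mol in eight cases of ten; the barriers themselves move at least twice as far: 4.7 kcal/mol in the median against 0.5 kcal/mol; the 1.1 kcal/mol comes from the spread of the gaps' moves and says nothing of the error of the harmonic treatment. This pair's gap moves by 0.3 kcal/mol, within the allowance of 1.1 kcal/mol; the order of the two is called in electronic energy and too close to call in free energy.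

How often such an estimate holds was counted on some computed cases of the class; for further cases it may hold less often.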